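At the reactant end of the path, before any bond has started to change, there is a single neutral molecule, `O=C1CC(c2ccc(F)cc2)=C(C(F)(F)F)CO1`. With its labels, the whole step reads `O=[C:6]1[CH2:9][C:4](c2ccc(F)cc2)=[C:5](C(F)(F)F)[CH2:2][O:3]1>>O=[C:6]=[O:3].Fc1ccc([C:4](=[CH2:9])[C:5](C(F)(F)F)=[CH2:2])cc1`. As drawn, from left to right, this step is a retro-hetero-Diels-Alder loss of carbon dioxide from a 3,6-dihydro-2-pyranone to a diene.

Take the labelled atoms of the reactant in turn. Its six-membered ring runs C6, C9, C4, C5, C2, O3 and back to C6. C6 is a carbonyl carbon: it carries an exocyclic oxygen and is singly bonded to the ring oxygen O3 and to the methylene carbon C9. C9 is bonded to C4, C4 is doubly bonded to C5, and C5 is bonded to the other methylene carbon, C2, which is bonded to O3.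

The substituents stand on the two alkene carbons. C4 bears a fluorophenyl group, with the fluorine para to the aryl carbon attached to C4. C5 bears a trifluoromethyl group. Neither C4 nor C5 carries a hydrogen, while C9 and C2 each carry two hydrogens and no other group. C2 therefore has O3 and the trifluoromethyl-bearing C5 as neighbours, and C9 has the carbonyl carbon C6 and the aryl-bearing C4.

Two bonds break in this step: C9-C6 and C2-O3. C6 and O3 leave the ring as one unit and, with the exocyclic oxygen, make up carbon dioxide, `O=[C:6]=[O:3]`. In that product O3-C6 gains double-bond character, and C6 carries two carbon-oxygen double bonds. The four carbons C9, C4, C5 and C2 make up the diene `[CH2:9]=[C:4]([C:5](=[CH2:2])C(F)(F)F)c1ccc(F)cc1`. In it C9-C4 rises to a double bond, C5-C2 rises to a double bond, and C4-C5 drops to a single bond. C4 keeps the fluorophenyl group and C5 the trifluoromethyl group, so both substituents stand on the inner carbons of the diene, and C9 and C2 are its two methylene ends. Every bond that remains links atoms already bonded in the reactant. The path from this reactant to these two products is measured on the two breaking bonds, C9-C6 and C2-O3.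

How far a bond has come means the share that it has made of its change in Wiberg bond order between the path's two ends; energies are electronic, at B3LYP-D3(BJ)/def2-SVP, in the gas phase, counted from the minimum at the reactant end of the path. The step has a barrier of 37.2 kcal/mol and a reaction energy of -2.6 kcal/mol. The saddle point has C9-C6 at 1.75 Å (bond order 0.63) and C2-O3 at 2.21 Å (bond order 0.26). On the mean the two breaking bonds have come 53% of their way at the saddle point; the 409 steps of its class computed alike show a median of 53%, eight of ten between 50% and 56%: this step lies inside that span. Up to a reaction energy of -0.4 kcal/mol, their median, these steps make up the half with the lower reaction energies, with saddle points at a median of 53%; the other half at 54%: within a point of each other: in this class the two halves do not part; this step is of the half with the lower reaction energies. Beside two other classes computed alike, from the most downhill on, each with its median reaction energy and the median of how far the bonds have come at its saddle points: 158 steps of the kind a 1,3-dipolar cycloaddition of an azimine to an alkyne: -51.5 kcal/mol, 30%; 299 steps of the kind a 1,3-dipolar cycloaddition of a sulfine (a thiocarbonyl oxide) to an alkene: -30.6 kcal/mol, 37%; this step's own class, 409 steps: -0.4 kcal/mol, 53%. In 0 of every 100 steps of this step's class the bond that stands in C9-C6's place is further along at the saddle point than the one in C2-O3's, in 100 the other way round; in 0 the two are level or no call can be made; in this step C2-O3 is the further along. Within 3 points of the median of this step's class: there lie eight of ten or more of its steps, and so much a next step of the class has to allow for. At the more reliable ωB97M-V/def2-TZVP the median reaction energy for the 1,3-dipolar cycloaddition of a sulfine to an alkene would be about -27 kcal/mol in place of -30.6 kcal/mol.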